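Let's put the step on the board and read it from left to right: `CO[C:1](=[O:2])[N-:4][N+:7]#[C:8]c1ccccc1Cl>>CO[c:1]1[o:2][c:8](-c2ccccc2Cl)[n:7][n:4]1`. The bond that has to be made is C8-O2, and the drawing marks no bond that breaks outright. C1-O2 drops to a single bond. N4-C1 rises to a double bond. C8-N7 is drawn triple on the left and double on the right.

Let's walk along the chain. C1 carries the methoxy group and the doubly bonded O2, and it is joined to N4, which bears the formal negative charge. N4 is joined to N7, which bears the formal positive charge, and N7 is joined to C8, which carries the chlorophenyl ring. The two ends of this chain are O2 and C8, so joining them closes a ring of five atoms: C1, O2, C8, N7 and N4. On the right, both formal charges are gone.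

As drawn, from left to right, this step is a ring closure of an N-acyl nitrile imine to a 1,3,4-oxadiazole. The ring closes through the carbonyl oxygen of the alkoxycarbonyl group on nitrogen, not through that group's alkoxy oxygen.

Two things are open for us. How high is the saddle point on the way to C8-O2? And how far does that number differ from level to level when the structures stay as they are?

We have the saddle point and the minima on both sides as optimised at B3LYP-D3(BJ)/def2-SVP, in the gas phase. For the energies, what follows is electronic energy at B3LYP-D3(BJ)/def2-SVP in the gas phase wherever nothing else is named, with each barrier counted from the reactant at its lowest located minimum. The optimised saddle point comes out with a 9.9 kcal/mol barrier above the reactant at its lowest located minimum, in electronic energy at B3LYP-D3(BJ)/def2-SVP in the gas phase. For the step as a whole, the calculation gives a reaction energy between the reactant and the product, each at its lowest located minimum, in electronic energy at B3LYP-D3(BJ)/def2-SVP in the gas phase that comes to -20.8 kcal/mol.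

Two further levels go on the board, each a single point on those structures. We take them one functional after another, starting with B3LYP/6-31G(d). What does the saddle point cost there? We now read a 9.2 kcal/mol barrier above the reactant at its lowest located minimum, in electronic energy at B3LYP/6-31G(d)//B3LYP-D3(BJ)/def2-SVP in the gas phase. And the step as a whole? Here we have a reaction energy between the reactant and the product, each at its lowest located minimum, in electronic energy at B3LYP/6-31G(d)//B3LYP-D3(BJ)/def2-SVP in the gas phase that comes to -23.1 kcal/mol. Let's set this beside our starting number: going from B3LYP-D3(BJ)/def2-SVP to B3LYP/6-31G(d)//B3LYP-D3(BJ)/def2-SVP, in electronic energy in the gas phase, moves the barrier, counted from the reactant at its lowest located minimum, by 0.7 kcal/mol, which counts as about the same.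

Now the other functional, PBE0-D3(BJ)/def2-TZVP, on the same structures. What do the saddle point and the whole step come to here? This single point gives a 9.4 kcal/mol barrier above the reactant at its lowest located minimum, in electronic energy at PBE0-D3(BJ)/def2-TZVP//B3LYP-D3(BJ)/def2-SVP in the gas phase. Next comes a reaction energy between the reactant and the product, each at its lowest located minimum, in electronic energy at PBE0-D3(BJ)/def2-TZVP//B3LYP-D3(BJ)/def2-SVP in the gas phase that comes to -25.7 kcal/mol. We close the board with the barrier once again: going from B3LYP-D3(BJ)/def2-SVP to PBE0-D3(BJ)/def2-TZVP//B3LYP-D3(BJ)/def2-SVP, in electronic energy in the gas phase, moves the barrier, counted from the reactant at its lowest located minimum, by 0.5 kcal/mol, which counts as about the same.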